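Start with what sits on and next to the reacting atoms in the drawing: `COC(=O)[C:5]1=[CH:1][C@@H:2]2[C@H](OC(C)=O)C[C@H:8]1[O:3][C:4]2=O>>COC(=O)[C:5]1=[CH:8]C[C@@H](OC(C)=O)[CH:2]=[CH:1]1.O=[C:4]=[O:3]`. The step drawn here, read from left to right, is a retro-Diels-Alder loss of carbon dioxide from the bicyclic adduct of a 2-pyrone and an alkene.

In the reactant `COC(=O)[C:5]1=[CH:1][C@H:2]2[C:4](=O)[O:3][C@@H:8]1C[C@H]2OC(C)=O`, C2 and C8 are the two bridgeheads, each carrying one hydrogen. Three two-atom bridges join them, and each pair of bridges closes a six-membered ring. The lactone bridge has its carbonyl carbon C4 bonded to C2 and its ring oxygen O3 bonded to C8. The alkene bridge has C1, which carries one hydrogen, bonded to C2, and C5, which carries the methyl ester group, bonded to C8. In the third bridge, the carbon bearing the acetoxy group is bonded to C2 and a methylene is bonded to C8. C2 therefore has the acetoxy carbon as a neighbour, while C8 has the methylene and the ester-bearing C5.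

Two sigma bonds go: C2-C4 breaks and C8-O3 breaks. O3-C4 rises to a double bond, and C4, which already has its carbonyl oxygen, leaves with O3 as carbon dioxide, `O=C=O`. In the carbocycle, C2-C1 rises to a double bond, C5-C8 rises to a double bond, and C1-C5 drops to a single bond. That gives the conjugated cyclohexadiene `COC(=O)[C:5]1=[CH:8]C[C@@H](OC(C)=O)[CH:2]=[CH:1]1`, with the ester group on the inner diene carbon C5.

Barriers are heights above the reactant at its lowest located minimum; a solvent model enters by single points alone, on the geometries optimised in the gas phase; every barrier here is an electronic energy at B3LYP-D3(BJ)/def2-SVP. For this step the calculation gives a barrier of 31.6 kcal/mol in the gas phase and of 31.0 kcal/mol in a conductor-like polarizable continuum model of toluene; that makes a shift of -0.6 kcal/mol. With 400 steps of this class counted, eight of ten shifts lie from -1.2 kcal/mol to -0.3 kcal/mol, around a median of -0.9 kcal/mol; this step is one of the counted; it lies within that span. As for a further step of this class, take 0.9 kcal/mol off its barrier in the gas phase to estimate the one in the conductor-like model of toluene; that estimate has a margin of 0.6 kcal/mol, the span's greatest distance from the median; the margin speaks of the shift alone and leaves open whether the continuum model is right; more than half of the median shift is margin here (0.6 kcal/mol of 0.9 kcal/mol): the direction carries to a further step, the size much less so. This step's barrier by the rule is 31.6 kcal/mol less 0.9 kcal/mol, which is 30.7 kcal/mol; in the conductor-like model of toluene the calculation finds 31.0 kcal/mol, so that 0.3 kcal/mol lies between the two, inside the margin; the barrier in the gas phase, left as it is, lies 0.6 kcal/mol from the value computed in the conductor-like model of toluene.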